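Which bonds change in the step `n1c(C)ncc(OC[C@]2(c3ccccc3)[C@@H](C2)C(=O)N(c2ncc(c(OC)[c:3]2)F)C[CH:2]=[CH2:1])c1C>>c1(cnc2N(C[C@@H:2]([c:3]2c1OC)[CH2:1])C([C@H]1[C@@](C1)(c1ccccc1)COc1cnc(C)nc1C)=O)F`, and how high is its barrier?

The bond that has to be made is C2-C3, and as drawn no bond has to be broken; C1-C2 drops to a single bond. In kind, the step is a five-membered ring closure by an aryl radical onto an allyl group. C3 is the ring carbon that carries the radical in the reactant. It lies between the ring carbon bearing the amide nitrogen and the ring carbon bearing the methoxy group. C2 is the inner carbon of the allyl group, bonded to the methylene group on the amide nitrogen, and C1 is the terminal methylene carbon. The same nitrogen carries the carbonyl group of the cyclopropane unit. The product has a new five-membered ring fused to the fluorinated ring, and its radical centre is C1.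

How far apart are C2 and C3 in the transition state, and what is the length of C1-C2 there? The optimised structure shows C2-C3 at 2.32 Å at the saddle point and C1-C2 at 1.34 Å at the saddle. For comparison, the double bond of the reactant appears as C1-C2 at 1.33 Å at the path's reactant end. The two bonds of the product appear as C2-C3 at 1.51 Å at the end of the path and C1-C2 at 1.49 Å at the end of the path.

Now the energies: gas-phase electronic energy is meant, measured from the reactant-side minimum. Behind the geometries and energies stands the neural network potential OrbMol v2. How high is the climb to this transition state? This step has a 2.1 kcal/mol barrier. Where does the step end? The calculation gives a reaction energy that comes to -36.7 kcal/mol from one end of the path to the other. One starting conformer underlies the barrier. The potential approximates ωB97M-V/def2-TZVPD.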